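`COC(=O)[C:1]1=[C:5](OC(C)=O)[C@H:6]2CC[C@@H:8]1[C:7]2=[O:2]`

C6-C7 and C8-C7 have to break in `COC(=O)[C:1]1=[C:5](OC(C)=O)[C@H:6]2CC[C@@H:8]1[C:7]2=[O:2]>>COC(=O)[C:1]1=[CH:8]CC[CH:6]=[C:5]1OC(C)=O.[C-:7]#[O+:2]`, and no new connection between atoms appears in the drawing. The step drawn here, read from left to right, is a cheletropic loss of carbon monoxide from a cyclic ketone to a diene.

C7 is the ketone carbon bridging C6 and C8. With O2 it leaves as carbon monoxide, going from a drawn double bond to a drawn triple bond. C6 and C8 stay linked through two methylene carbons on one side and through C5 and C1 on the other. The ester group sits on C1, the acetate oxygen on C5. In the product, C6-C5 rises to a double bond, C1-C8 rises to a double bond, and C5-C1 drops to a single bond.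

For the bookkeeping, charges are IAO charges and bond orders are Wiberg bond orders in the IAO basis, at B3LYP-D3(BJ)/def2-SVP. Now the open questions. C6 is next to the acetate-bearing carbon and C8 is next to the ester-bearing carbon, so do the two bridge bonds go evenly? How far has each come at the transition state, and what has happened in the ring by then?

The starting geometry has C6-C7 measuring 1.56 Å at the reactant end of the path and C8-C7 measuring 1.55 Å. The saddle point has 2.33 Å for C6-C7 and 1.96 Å for C8-C7 at the transition state. The bond order of C8-C7 at the transition state, 0.47, is larger than that of C6-C7, 0.27. C6-C7 has covered 69% of the way to its product bond order at the transition state, while C8-C7 has covered 49% of the way to its product bond order. Along the path C8-C7 lags behind C6-C7, and along the path the bonds change in one stage.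

Then the ring. At the transition state the calculation shows a C6-C5 bond order of 1.46 at the transition state, a C1-C8 bond order of 1.30 and a C5-C1 bond order of 1.27. The departing carbonyl unit has a C7-O2 bond order of 2.28. Where does this point lie between the two ends? On average the two breaking bonds stand at 59% of their change in bond order, and the transition state is central.

Now the energy. Unless the sentence names something else, read every energy as electronic energy at ωB97M-V/def2-TZVP on geometries from B3LYP-D3(BJ)/def2-SVP in the gas phase and every barrier as measured from the minimum at the reactant end of the path. How high is the pass? The calculation finds a barrier that comes to 35.7 kcal/mol above the minimum at the reactant end of the path, in electronic energy at ωB97M-V/def2-TZVP//B3LYP-D3(BJ)/def2-SVP in the gas phase. And where does the step end, with the ring opened up and carbon monoxide gone? It comes out at a reaction energy of 4.9 kcal/mol between the minima at the two ends of the path, in electronic energy at ωB97M-V/def2-TZVP//B3LYP-D3(BJ)/def2-SVP in the gas phase.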